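What barrier and what reaction energy does the step `CC[N+:4]([B-:9](C)(C)[CH2:8][CH:6]=[CH2:1])=[CH2:3]>>CC[N:4]([B:9](C)C)[CH2:3][CH2:1][CH:6]=[CH2:8]` have at each of several levels of theory?

C1-C3 has to form and C8-B9 has to break. In the reactant as drawn, B9 carries two methyl groups, N4 and the allyl chain through C8, whose double bond lies between C6 and C1. N4 carries an ethyl group and a double bond to the methylene carbon C3, and the formal charges are plus on N4 and minus on B9. Along the way C6-C8 rises to a double bond, C1-C6 drops to a single bond and N4-C3 drops to a single bond. The product has no formal charges: B9 keeps its two methyl groups and its bond to N4, and the chain on N4 now runs through C3 and C1 to C6 and C8, with its double bond between the last two. As drawn, from left to right, this step is a transfer of the allyl group from boron to the imine carbon within the adduct of an allylborane with an imine, over a ring of six, giving an aminoborane.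

The saddle point and the minima on both sides were optimised at B3LYP-D3(BJ)/def2-SVP in gas phase. In the calculation, the reacting atoms at the saddle point form a ring of six atoms, a chair. Every other level named below is a single point on those geometries. How high is the barrier, and what energy separates the two ends of the path? For the answer, what follows is electronic energy at B3LYP-D3(BJ)/def2-SVP in the gas phase wherever nothing else is named, with each barrier counted from the minimum at the reactant end of the path. The step has a 3.7 kcal/mol barrier in electronic energy above the minimum at the reactant end of the path at B3LYP-D3(BJ)/def2-SVP in the gas phase. It comes with a reaction energy of -26.8 kcal/mol in electronic energy between the minima at the two ends of the path at B3LYP-D3(BJ)/def2-SVP in the gas phase.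

Three further levels share the basis set of the geometry's own level, and a fourth has another basis set. What do the three give, one functional after another? One of them yields a 4.7 kcal/mol barrier in electronic energy above the minimum at the reactant end of the path at B3LYP/def2-SVP//B3LYP-D3(BJ)/def2-SVP in the gas phase. Beside it stands a reaction energy of -29.5 kcal/mol in electronic energy between the minima at the two ends of the path at B3LYP/def2-SVP//B3LYP-D3(BJ)/def2-SVP in the gas phase. Going from B3LYP-D3(BJ)/def2-SVP to B3LYP/def2-SVP//B3LYP-D3(BJ)/def2-SVP, in electronic energy in the gas phase, moves the barrier, counted from the minimum at the reactant end of the path, by 1.0 kcal/mol, which counts as about the same.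

Next comes a 2.5 kcal/mol barrier in electronic energy above the minimum at the reactant end of the path at PBE0-D3(BJ)/def2-SVP//B3LYP-D3(BJ)/def2-SVP in the gas phase. Its partner is a reaction energy of -28.0 kcal/mol in electronic energy between the minima at the two ends of the path at PBE0-D3(BJ)/def2-SVP//B3LYP-D3(BJ)/def2-SVP in the gas phase. Going from B3LYP-D3(BJ)/def2-SVP to PBE0-D3(BJ)/def2-SVP//B3LYP-D3(BJ)/def2-SVP, in electronic energy in the gas phase, lowers the barrier, counted from the minimum at the reactant end of the path, by 1.2 kcal/mol.

The third of these levels brings a 5.4 kcal/mol barrier in electronic energy above the minimum at the reactant end of the path at ωB97X-D/def2-SVP//B3LYP-D3(BJ)/def2-SVP in the gas phase. With it goes a reaction energy of -29.7 kcal/mol in electronic energy between the minima at the two ends of the path at ωB97X-D/def2-SVP//B3LYP-D3(BJ)/def2-SVP in the gas phase. Going from B3LYP-D3(BJ)/def2-SVP to ωB97X-D/def2-SVP//B3LYP-D3(BJ)/def2-SVP, in electronic energy in the gas phase, raises the barrier, counted from the minimum at the reactant end of the path, by 1.7 kcal/mol.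

What remains is the basis set: what do the numbers read when the functional of the geometry's own level stays and the basis set changes? The calculation returns a 4.9 kcal/mol barrier in electronic energy above the minimum at the reactant end of the path at B3LYP-D3(BJ)/def2-TZVP//B3LYP-D3(BJ)/def2-SVP in the gas phase. Alongside it stands a reaction energy of -25.4 kcal/mol in electronic energy between the minima at the two ends of the path at B3LYP-D3(BJ)/def2-TZVP//B3LYP-D3(BJ)/def2-SVP in the gas phase. Going from B3LYP-D3(BJ)/def2-SVP to B3LYP-D3(BJ)/def2-TZVP//B3LYP-D3(BJ)/def2-SVP, in electronic energy in the gas phase, raises the barrier, counted from the minimum at the reactant end of the path, by 1.2 kcal/mol.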